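The question is how high the barrier of `CC[N:2]=[N+:7]=[N-:4].CCC[C:5]#[C:1]C>>CCC[c:5]1[n:2](CC)[n:7][n:4][c:1]1C` stands and which number the word barrier names. As drawn, N2 of the azide carries an ethyl group, N7 is the central nitrogen and N4 is the unsubstituted end. In the alkyne, C5 carries a propyl group and C1 carries a methyl group. N2-C5 and N4-C1 form, so two new bonds close a five-membered ring of N2, N7, N4, C1 and C5. As drawn, from left to right, this step is a 1,3-dipolar cycloaddition of an azide to an alkyne.

From the structures the forecaster reasoned that both partners were unactivated. It expected a fairly large gap between their frontier orbitals. The forecaster also expected little charge-transfer help at the transition state. It thought that the ethyl group on N2 beside the propyl group on C5 would push the barrier up. For the other end of the step, it reasoned that two weak pi bonds would give way to two new sigma bonds. It expected the energy-rich azide to release energy in that exchange.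

The setting, unless another is named: electronic energy, ωB97M-V/def2-TZVP//B3LYP-D3(BJ)/def2-SVP, the gas phase, with a barrier measured from the separated molecules. The step has a barrier that comes to 20.9 kcal/mol in electronic energy above the separated molecules at ωB97M-V/def2-TZVP//B3LYP-D3(BJ)/def2-SVP in the gas phase. The blind forecast of 26.0 kcal/mol for the barrier in electronic energy above the separated molecules at ωB97M-V/def2-TZVP//B3LYP-D3(BJ)/def2-SVP in the gas phase turned out 5.1 kcal/mol too high.

The next kind of energy gives a barrier that comes to 21.6 kcal/mol in electronic energy with zero-point energy above the separated molecules at ωB97M-V/def2-TZVP//B3LYP-D3(BJ)/def2-SVP in the gas phase. Going from electronic energy to electronic energy with zero-point energy at B3LYP-D3(BJ)/def2-SVP in the gas phase moves the barrier, counted from the separated molecules, by 0.7 kcal/mol: the two values count as about the same. Enthalpy comes next, with a barrier that comes to 21.2 kcal/mol in enthalpy above the separated molecules at ωB97M-V/def2-TZVP//B3LYP-D3(BJ)/def2-SVP in the gas phase. Going from electronic energy to enthalpy at B3LYP-D3(BJ)/def2-SVP in the gas phase moves the barrier, counted from the separated molecules, by 0.3 kcal/mol: the two values count as about the same.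

The free energy of activation is the difference in free energy between the transition state and the starting molecules, the quantity that enters the rate constant in transition state theory. The first such value is a barrier that comes to 34.7 kcal/mol in free energy (harmonic, 1 atm) above the separated molecules at ωB97M-V/def2-TZVP//B3LYP-D3(BJ)/def2-SVP in the gas phase. Going from electronic energy to free energy (harmonic, 1 atm) at B3LYP-D3(BJ)/def2-SVP in the gas phase raises the barrier, counted from the separated molecules, by 13.8 kcal/mol. A separate treatment of the low modes gives a barrier that comes to 35.0 kcal/mol in free energy (low modes after Grimme, 1 atm) above the separated molecules at ωB97M-V/def2-TZVP//B3LYP-D3(BJ)/def2-SVP in the gas phase. Going from electronic energy to free energy (low modes after Grimme, 1 atm) at B3LYP-D3(BJ)/def2-SVP in the gas phase raises the barrier, counted from the separated molecules, by 14.1 kcal/mol. The change of standard state, applied to the harmonic value, gives a barrier that comes to 32.8 kcal/mol in free energy (harmonic, 1 M) above the separated molecules at ωB97M-V/def2-TZVP//B3LYP-D3(BJ)/def2-SVP in the gas phase. With both changes in place, the step has a barrier that comes to 33.1 kcal/mol in free energy (low modes after Grimme, 1 M) above the separated molecules at ωB97M-V/def2-TZVP//B3LYP-D3(BJ)/def2-SVP in the gas phase. Going from electronic energy to free energy (low modes after Grimme, 1 M) at B3LYP-D3(BJ)/def2-SVP in the gas phase raises the barrier, counted from the separated molecules, by 12.2 kcal/mol.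

The step ends with a reaction energy that comes to -66.8 kcal/mol in electronic energy between the minima at the two ends of the path at B3LYP-D3(BJ)/def2-SVP in the gas phase. The calculation also gives a reaction energy that comes to -69.3 kcal/mol in electronic energy between the minima at the two ends of the path at ωB97M-V/def2-TZVP//B3LYP-D3(BJ)/def2-SVP in the gas phase. The separate molecules show a reaction energy that comes to -74.3 kcal/mol in electronic energy between the separate, relaxed molecules of the two sides at ωB97M-V/def2-TZVP//B3LYP-D3(BJ)/def2-SVP in the gas phase. The blind forecast of -60.0 kcal/mol for the reaction energy in electronic energy between the separate, relaxed molecules of the two sides at ωB97M-V/def2-TZVP//B3LYP-D3(BJ)/def2-SVP in the gas phase turned out 14.3 kcal/mol too high.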